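`[c:6]1(c([N+](=O)[O-])cccc1/C=N/c1cccc(c1)C#C)[O-:3].C[CH2:1][Br:7]`

A: The bonds to make and break are O3-C1 and C1-Br7, as drawn here: `[c:6]1(c([N+](=O)[O-])cccc1/C=N/c1cccc(c1)C#C)[O-:3].C[CH2:1][Br:7]>>c1cc(/N=C/c2[c:6](c(ccc2)[N+]([O-])=O)[O:3][CH2:1]C)cc(C#C)c1.[Br-:7]`. O3-C1 forms and C1-Br7 breaks. O3 is bonded to ring carbon C6 and bears a formal negative charge, and C1 is the methylene carbon of the bromoethane, bonded to Br7. What happens here is an SN2 attack on an alkyl halide by an aryloxide.

B: What is open, then? How large is the barrier, and is it one number or several?

A: The neural network potential OrbMol v2 yielded both energies and geometries. For the height, numbers mean gas-phase electronic energy, measured from the isolated molecules, unless noted. In the calculation the step has a 12.5 kcal/mol barrier above the separated molecules, in electronic energy. The barrier comes from a single starting conformer.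

B: That figure is bare electronic energy. Where does free energy put the same saddle point, and what separates the two?

A: The same saddle point carries a 25.3 kcal/mol barrier above the separate molecules, in free energy (Grimme's treatment of low modes, 1 atm and 298 K). The barrier from the separate molecules climbs by 12.8 kcal/mol when free energy is used instead of electronic energy.

B: What does the treatment of low modes do?

A: Each vibration's entropy lies between that of an oscillator and that of a free rotor, and the softer the vibration, the closer it stands to the rotor.

B: Now the zero. From where else can the barrier be counted?

A: The calculation also assigns the saddle point a 22.1 kcal/mol barrier above the two partners' complex, in electronic energy.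

B: How far apart do the two zeros lie?

A: Counting from the two partners' complex instead of the separated molecules puts 9.6 kcal/mol on the electronic barrier.

B: And in free energy, from that same zero?

A: There the step has a 23.0 kcal/mol barrier above the two partners' complex, in free energy. The potential imitates ωB97M-V in def2-TZVPD.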